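Take the groups on and next to the reacting atoms in this drawing: `O=C1CC[N+:2](=[CH2:8])[N-:3]1.CC(C)O[CH:7]=[CH2:4]>>CC(C)O[C@@H:7]1[CH2:8][N:2]2CCC(=O)[N:3]2[CH2:4]1`. As drawn, from left to right, this step is a 1,3-dipolar cycloaddition of an azomethine imine to an alkene. What is the first molecule, `[CH2:8]=[N+:2]1CCC(=O)[N-:3]1`? It has a five-membered ring made of two adjacent nitrogens, two methylene carbons and a carbonyl carbon. N2 bears the formal plus charge and is bonded to a ring methylene, to N3 and, by a double bond, to the exocyclic methylene C8. N3 bears the formal minus charge and is bonded to the carbonyl carbon. And the second molecule, `[CH2:4]=[CH:7]OC(C)C`? It is an alkene: C7 carries one hydrogen and an isopropoxy group, attached through its oxygen, and C4 is the methylene end. Which bonds change? Two bonds form: C8-C7 and N3-C4. C8-N2 drops to a single bond, and C7-C4 drops to a single bond. What do you get? In `CC(C)O[C@@H:7]1[CH2:8][N:2]2CCC(=O)[N:3]2[CH2:4]1`, N2 and N3 carry no formal charge, and a new five-membered ring of C7, C8, N2, N3 and C4 shares both nitrogens with the original ring. C7 is a drawn stereocentre. The barriers told here are electronic energies, all at B3LYP-D3(BJ)/def2-SVP; a barrier is counted from the separated molecules; a solvent model enters by single points alone, on the geometries optimised in the gas phase. For this step a barrier of 9.5 kcal/mol in the gas phase stands beside one of 15.1 kcal/mol in a conductor-like polarizable continuum model of acetonitrile: a change of +5.6 kcal/mol. In the class as counted, 221 steps, the shift of the barrier has +3.0 kcal/mol as its median and +1.4 kcal/mol to +5.1 kcal/mol as the span of eight in ten; this step belongs to those counted and lies above that span. If a further step of this class is in question, to get the barrier in the conductor-like model of acetonitrile, add 3.0 kcal/mol to the one in the gas phase, the margin being 2.1 kcal/mol, the farthest that the span runs from its median; the margin tells how well the one medium's barrier can stand in for the other's, nothing on the continuum model's accuracy; more than half of the median shift is margin here (2.1 kcal/mol of 3.0 kcal/mol): the direction carries to a further step, the size much less so. This step's barrier by the rule is 9.5 kcal/mol plus 3.0 kcal/mol, which is 12.5 kcal/mol, while the conductor-like model of acetonitrile gives 15.1 kcal/mol, and that leaves 2.6 kcal/mol, outside the margin; with nothing added the gap would be 5.6 kcal/mol.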